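`COC(=O)O[C:4](=[CH2:6])[CH2:8][O:9][C:3]#[N:7]>>COC(=O)O[C:4]([CH2:6][N:7]=[C:3]=[O:9])=[CH2:8]`

`C[Si](C)(C)C[C:4](=[CH2:6])[CH2:8][O:9][C:3]#[N:7]>>C[Si](C)(C)C[C:4]([CH2:6][N:7]=[C:3]=[O:9])=[CH2:8]`

As drawn, from left to right, either reaction is a [3,3]-sigmatropic rearrangement of an allylic cyanate or thiocyanate to an isocyanate or isothiocyanate.

The reacting framework is the same in the methoxycarbonyloxy member and the (trimethylsilyl)methyl member: an allylic cyanate in which C4 is double-bonded to the methylene carbon C6 and single-bonded to the methylene carbon C8, C8 carries O9, and O9 carries the cyano group, with C3 triple-bonded to N7. In both reactions N7-C6 forms and O9-C8 breaks. C4-C6 drops to a single bond, C8-C4 rises to a double bond, C3-O9 rises to a double bond, and the N7-C3 triple bond drops to a double bond. At the transition state the reacting atoms form a ring of six atoms: C6, C4, C8, O9, C3 and N7. The one group that is changed sits on C4, itself one of these ring atoms and next to both C6 and C8, the carbons that take up the nitrogen and give up the oxygen. In the methoxycarbonyloxy member C4 bears an oxygen, which carries a carbonyl carbon with a methoxy group; in the (trimethylsilyl)methyl member it bears a methylene carbon, which carries a silicon with three methyl groups. Each product is an isocyanate: N7 sits on C6, O9 is the terminal atom on C3, C8 is now the terminal methylene, and the changed group stays on C4.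

At 1.0 kcal/mol or less a gap counts as too close to call; the zero of both barriers is the reactant at its lowest located minimum; both media are asked on one set of geometries, optimised in the gas phase; electronic energy and the level B3LYP-D3(BJ)/def2-SVP hold for every barrier here.

In the gas phase one finds a barrier of 18.9 kcal/mol for the methoxycarbonyloxy member and of 14.9 kcal/mol for the (trimethylsilyl)methyl member; the (trimethylsilyl)methyl member's is the lower by 4.0 kcal/mol.

For the methoxycarbonyloxy member the barrier in a conductor-like polarizable continuum model of toluene is 17.5 kcal/mol, for the (trimethylsilyl)methyl member it is 14.4 kcal/mol; the (trimethylsilyl)methyl member's is the lower by 3.1 kcal/mol.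

Between the gas phase and the conductor-like model of toluene the two barriers move by -1.4 kcal/mol (the methoxycarbonyloxy member) and -0.5 kcal/mol (the (trimethylsilyl)methyl member); with its sign, as the (trimethylsilyl)methyl member's barrier less the methoxycarbonyloxy member's, the gap reads -4.0 kcal/mol and then -3.1 kcal/mol: a move of 0.9 kcal/mol.

Over 206 counted pairs, made of 148 reactions of this class, a gap moves by 0.4 kcal/mol in the median where a barrier moves by 0.6 kcal/mol (sizes alone), and by 1.1 kcal/mol or less in eight pairs of ten; the order that is called in the gas phase, in 141 pairs, stands in the conductor-like model of toluene in 137, is turned round in none and is too close to call in 4; the count holds this pair too.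

When a further pair of the class is taken up, the estimate of the gap in the conductor-like model of toluene is the gap in the gas phase, to within 1.1 kcal/mol in eight cases of ten; a barrier by itself moves by 0.6 kcal/mol in the median, more than a gap (0.4 kcal/mol) but less than twice as far; the 1.1 kcal/mol comes from the spread of the gaps' moves and holds nothing of the error of the continuum model.

The gap of this pair moves by 0.9 kcal/mol, which lies within the 1.1 kcal/mol of eight in ten; the pair's order holds: the (trimethylsilyl)methyl member has the lower barrier in the gas phase and in the conductor-like model of toluene.

How often such an estimate holds was counted on some computed cases of the class; for further cases it may hold less often.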